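`C=C[C:3]#[N+:4][O-:6].CCN(C)[C:2]#[N:8]>>C=C[c:3]1[n:4][o:6][c:2](N(C)CC)[n:8]1`

`C=C[C:3]#[N+:4][O-:6].CC(C)N(C)[C:2]#[N:8]>>C=C[c:3]1[n:4][o:6][c:2](N(C)C(C)C)[n:8]1`

Taken from left to right as drawn, the one reaction is a 1,3-dipolar cycloaddition of a nitrile oxide to a cyano group and so is the other.

One group separates the two reactions: the ethyl group on the amine nitrogen of the ethyl member is an isopropyl group on that nitrogen in the isopropyl member. On the left-hand side of each reaction stand two molecules. One, shared by both members, is a nitrile oxide whose carbon C3 bears a vinyl group, with C3 triply bonded to N4, N4 bonded to O6, a formal positive charge on N4 and a formal negative charge on O6. The other is a cyano compound, whose carbon C2 is triply bonded to N8 and singly bonded to the amine nitrogen; that nitrogen bears a methyl group and the changed group. On the right-hand side of each reaction stands one molecule, with a five-membered ring of C3, N4, O6, C2 and N8 and no formal charges. In both members the right-hand side has two bonds that the left-hand side has not: C3-N8 and O6-C2. No connection between atoms is gone; C3-N4 and N8-C2, triple on the left-hand side, are ring bonds on the right-hand side. On both sides the changed group stands on the amine nitrogen, and that nitrogen stands on C2: the group is one atom removed from C2, whose bonds change.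

Which member has the lower, that is the more negative, reaction energy is said only for differences above 1.0 kcal/mol; neither the level nor the medium changes: each number is a reaction energy at B3LYP-D3(BJ)/def2-SVP in the gas phase; either member's reaction energy is a difference between the separate, relaxed molecules of the two sides: right-hand side less left-hand side; the four numbers rest on the structures optimised at B3LYP-D3(BJ)/def2-SVP, on which the harmonic frequencies are computed at the same level; each free energy is that of ideal gases at 1 atm and 298.15 K; two molecules end as one in both reactions: translation and rotation are given up for vibration, a loss of entropy that the free energy counts and the electronic energy does not.

The ethyl member has a reaction energy of -64.9 kcal/mol in electronic energy, the isopropyl member one of -63.6 kcal/mol: the ethyl member is lower in reaction energy by 1.3 kcal/mol.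

Taken in free energy, the reaction energy is -46.6 kcal/mol in the ethyl member's case and -45.9 kcal/mol in the isopropyl member's: too close to call, the difference being 0.7 kcal/mol.

The difference, the isopropyl member's reaction energy less the ethyl member's, is what a formal exchange would cost or give: the isopropyl member's reaction forwards together with the ethyl member's backwards.

Between electronic energy and free energy the shifts in reaction energy are +18.3 kcal/mol for the ethyl member, +17.7 kcal/mol for the isopropyl member: the difference goes from +1.3 kcal/mol to +0.7 kcal/mol, a change of 0.6 kcal/mol.

Within the class (60 counted pairs from 45 reactions), 0.5 kcal/mol is the median size of a difference's change, 17.7 kcal/mol that of a reaction energy's shift; in eight pairs out of ten the change is 1.3 kcal/mol or less; a lower member can be named in electronic energy in 39 pairs: in free energy the same member is lower in 31, the other in none, and the call is too close in 8; that count includes this pair.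

If the pair is a new one of this class, the difference in free energy can be put equal to the one in electronic energy, a rule that is off by 1.3 kcal/mol or less eight times out of ten; the lower member stays the lower in 31 of 39 pairs that can be ranked; the 0.5 kcal/mol of a difference compares with 17.7 kcal/mol for a reaction energy on its own: at least double; the counts compare one setting with the other and give no verdict on the harmonic treatment.

This pair's own difference changes by 0.6 kcal/mol between the two settings, within the rule's 1.3 kcal/mol; the ethyl member lies lower in electronic energy, while in free energy no lower member can be named.

How often such an estimate holds was counted on some computed cases of the class; for further cases it may hold less often.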